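Look for the ring of atoms in which the bonds change, and the drawn reaction shows where it lies: `O=S(=O)(c1ccccc1)[CH:7]=[N+:1]=[N-:2].N#CC[C:9]#[CH:4]>>N#CC[C:9]1=[CH:4][C@@H:7](S(=O)(=O)c2ccccc2)[N:1]=[N:2]1`. At the transition state the reacting atoms form a ring of five: C7, N1 and N2 from the diazo compound, C4 and C9 from the alkyne. Start with the diazo compound. C7 carries one hydrogen and the phenylsulfonyl group, and a double bond joins it to N1. N1 bears the formal plus charge, and N2, at the end of the chain, bears the formal minus charge. Now the alkyne. C4 is the terminal carbon with its hydrogen, and C9 carries the cyanomethyl group, so one end of the triple bond bears hydrogen and the other bears a carbon substituent. The drawn product tells which end goes where. C7-C4 is a new bond, and N2-C9 is a new bond. So each end of the three-atom diazo chain picks up one alkyne carbon, and two new bonds close the ring in the same step. C7-N1 drops to a single bond. C4-C9, a triple bond as drawn, drops to a double bond. N2-N1 is drawn as a double bond on both sides. Walk round the ring of the product: C9, C4, C7, N1, N2, and back to C9. That makes a ring of five atoms with one carbon-carbon double bond and one nitrogen-nitrogen double bond. C7 is the one ring atom with four single bonds, to hydrogen, sulfur, C4 and N1. The formal charges on N1 and N2 are gone in the product. Every atom of both reactants ends up in it. The cyano group, its methylene and the phenylsulfonyl group stay outside the ring, and none of their bonds changes. How high is the barrier to this ring? Each number in a solvent rests on single points at the gas-phase geometries, in electronic energy at B3LYP-D3(BJ)/def2-SVP, and is set against the gas phase; the barrier is counted from the complex of the two partners; up to 0.5 kcal/mol counts as about the same. The calculation gives this step a barrier of 18.3 kcal/mol in the gas phase. For acetonitrile, the conductor-like model lowers the barrier by 0.6 kcal/mol; SMD lowers it by 1.5 kcal/mol. C9 keeps the cyanomethyl group in the product. For toluene, the conductor-like model lowers the barrier by 0.4 kcal/mol; SMD lowers it by 1.0 kcal/mol: the first counts as about the same as in the gas phase. In the conductor-like model the barrier comes out about the same in acetonitrile and in toluene: 0.2 kcal/mol apart. C4 keeps its hydrogen in the product. By charge is meant the IAO charge. The labelled atoms are C7, N1 and N2 of the diazo unit and C4 and C9 of the alkyne, where C7-C4 and N2-C9 form, C7-N1 drops to a single bond, C4-C9 drops to a double bond, and N2-N1 is drawn double on both sides. Signs aside, the labelled atoms bear 0.20 e less charge at the transition state than at the reactant end of the path. In every 100 steps computed alike whose labelled atoms bear over 0.10 e less charge, signs aside, at the transition state, acetonitrile in the conductor-like model lowers the barrier in 30, raises it in 35 and leaves it about the same in 35: this step belongs to the 30 with the lower barrier; in SMD acetonitrile lowers this step's barrier.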